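`C[N-:1][N+:4]#[C:5]C(F)(F)F.C1CC1[C:3]#[CH:7]`

Five atoms, N1, N4, C5, C3 and C7, make up the ring in which the bonds change: `C[N-:1][N+:4]#[C:5]C(F)(F)F.C1CC1[C:3]#[CH:7]>>C[n:1]1[n:4][c:5](C(F)(F)F)[c:3](C2CC2)[cH:7]1`. Three of them belong to a chain with two formal charges. N1 carries a methyl group and the negative charge, while N4 carries the positive charge and a triple bond to C5. C5 bears a trifluoromethyl group as its other substituent. The remaining two atoms come from ethynylcyclopropane, in which C3 and C7 are joined by a triple bond at the end of the molecule. C3 is attached to the three-membered carbon ring, and C7 carries one hydrogen. Two bonds form between the molecules: C5-C3 joins the carbon end of the chain to the substituted carbon of the triple bond, and N1-C7 joins the nitrogen end of the chain to the carbon that holds the hydrogen. In the product, a pyrazole, C5-N4 and C3-C7 are bonds of the new ring of five atoms, and N1 and N4 are free of formal charge.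

Of this reaction's class 31 reactions are computed by us and summarised on a card (the numbers of one class's reactions, counted together); each is, as drawn, a 1,3-dipolar cycloaddition of a nitrile imine to an alkyne; without exception they pair a nitrile imine with a terminal alkyne; where a reaction has more than one path, the card counts the one that bonds the substituted carbon of the alkyne to the carbon end of the dipole. Energies are electronic energies at ωB97M-V/def2-TZVP//B3LYP-D3(BJ)/def2-SVP in the gas phase; a barrier counts from the complex of the two partners. The card's barriers: median 12.0 kcal/mol; eight in ten from 9.3 kcal/mol to 14.0 kcal/mol. The card checks itself: one member is left out and estimated by the median of the rest, and so each in turn; the mean miss is 1.7 kcal/mol, and for 65% of the members the estimate comes within two kcal/mol. Made without this reaction, the estimate is 11.9 kcal/mol. This reaction's own calculation finds a barrier of 12.7 kcal/mol. Of the card's barriers eight in ten fill a range, and this one lies inside it. The estimate stands 0.8 kcal/mol too low, which is smaller than the 1.7 kcal/mol that the card errs by on the mean. At the saddle point, C5-C3 spans 2.32 Å to 2.47 Å over the card's middle eight tenths, is estimated at 2.38 Å and calculated at 2.33 Å; N1-C7 spans 2.27 Å to 2.48 Å over the card's middle eight tenths, is estimated at 2.39 Å and calculated at 2.43 Å.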